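Trust nothing but the drawing to begin with, and read it closely: `CC(C)O[C@H:3]1[CH2:9][C@@H:6]2[CH:7]=[CH:10][C@H:5]1[CH:8]=[CH:4]2>>CC(C)O[CH:3]=[CH2:9].[cH:6]1[cH:7][cH:10][cH:5][cH:8][cH:4]1`. The isopropoxy group sits on C3 through its oxygen. Its neighbour C9 is a methylene carbon that carries hydrogens alone. C3 is bonded to the bridgehead C5, and C9 to the bridgehead C6. Two further bridges link C5 and C6, each with one double bond, C7-C10 and C8-C4.

As drawn, from left to right, this step is a retro-Diels-Alder loss of an alkene from a bicyclooctadiene to an arene.

C6-C9 and C5-C3 are the two bonds that break. C3 and C9 leave with the oxygen group as an alkene, and the other six carbons stay behind as the ring of the arene.

The forecaster reasoned that the oxygen on C3 could donate into the orbital that opens as C5-C3 weakens. Breaking C6-C9 would instead leave a methylene end with no such help. C5-C3 was expected to stretch sooner and further, with C6-C9 lagging. The forecaster judged this help too weak for a discrete intermediate, so it expected both bonds to change in one passage through a single transition state. The forecaster thought the step strongly downhill, so it expected the transition state to lie central and not late. It reasoned that some bond stretching would be needed before the new ring bonding could set in. The forecaster argued that the drive to the arene should lower the barrier, and it expected the group on C3 to lower it a little further.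

Now to the calculation. The setting, unless another is named: electronic energy, B3LYP-D3(BJ)/def2-SVP, the gas phase, with a barrier measured from the minimum at the reactant end of the path. By bond order is meant the Wiberg bond order in the IAO basis.

What do C6-C9 and C5-C3 actually measure partway up the climb? 24% of the way along the stretch of the path in which the bonds change, the electronic energy at B3LYP-D3(BJ)/def2-SVP in the gas phase lies 19.0 kcal/mol above the minimum at the reactant end of the path; C6-C9 measures 1.67 Å (bond order 0.86), C5-C3 measures 2.08 Å (0.64).

And where on this stretch does the transition state really lie? 49% of the stretch of the path in which the bonds change lies before the transition state.

How high is the barrier at that point? The calculation gives a barrier of 35.3 kcal/mol at ωB97M-V/def2-TZVP//B3LYP-D3(BJ)/def2-SVP in the gas phase, in electronic energy, above the minimum at the reactant end of the path. The path itself has a barrier of 27.2 kcal/mol at B3LYP-D3(BJ)/def2-SVP in the gas phase, in electronic energy, above the minimum at the reactant end of the path. The blind forecast of 33.0 kcal/mol for the barrier in electronic energy above the minimum at the reactant end of the path at B3LYP-D3(BJ)/def2-SVP in the gas phase was 5.8 kcal/mol too high.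

On the place of the saddle point: the blind forecast that the transition state would be central holds: early or late is judged here by the bond orders: on average the two breaking bonds have come 51% of their way at the transition state (early under 40%, late over 60%), which makes it central; the place on the way, in per cent of the stretch, is a second measure.

At what point of the stretch does each breaking bond make its change? C5-C3 has made half of its change by 40% of the stretch of the path in which the bonds change; C6-C9 has made half of its change by 55% of that stretch. The blind forecast that C5-C3 would change before C6-C9 along the path has the numbers leaning in its favour: they put C5-C3 ahead, though not by enough on every measure for a firm call. As for the shape of the path, the forecast that the path would run in one stage holds: along the path the bonds change in one stage.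

What is left of C6-C9 and C5-C3 where the stretch runs out? 100% of the way along the stretch of the path in which the bonds change, the electronic energy at B3LYP-D3(BJ)/def2-SVP in the gas phase lies 2.9 kcal/mol above the minimum at the reactant end of the path; C6-C9 measures 2.52 Å (bond order 0.06), C5-C3 measures 2.76 Å (0.04).

The path goes on beyond the point at 100% of that stretch: the energy there is still 16.8 kcal/mol above the minimum at the product end of the path. The step comes with a -13.9 kcal/mol reaction energy at B3LYP-D3(BJ)/def2-SVP in the gas phase, in electronic energy, between the minima at the two ends of the path.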